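`O=[N+]([O-])c1ccc(C[CH2:4][C:6](=O)[CH:3]=[N+:5]=[N-:2])cc1>>[N:2]#[N:5].O=[N+]([O-])c1ccc(C[CH2:4][CH:3]=[C:6]=O)cc1`

`O=[C:6]([CH:3]=[N+:5]=[N-:2])[CH2:4]CC1CCC1>>[N:2]#[N:5].O=[C:6]=[CH:3][CH2:4]CC1CCC1`

Each of the two reactions drawn here, read from left to right, is a Wolff rearrangement.

The 4-nitrophenyl member and the cyclobutyl member share one reacting unit, a diazo ketone. In it, the carbonyl carbon C6 is bonded to the diazo carbon C3 on one side and to the methylene carbon C4 on the other. C3 bears one hydrogen and the nitrogen N5, and N5 is bonded to the terminal nitrogen N2. The bond changes are the same in both reactions. C3-N5 breaks, which releases N5 and N2 as dinitrogen, and N5-N2 rises to a triple bond. C4-C6 breaks and C4-C3 forms, which transfers C4 with its chain from C6 to C3. C6-C3 rises to a double bond, and C6 retains its oxygen. The one group that is changed stands on the unlabelled methylene carbon bonded to C4. In the 4-nitrophenyl member this group is a benzene ring with a nitro group para to the point of attachment. In the cyclobutyl member it is a saturated ring of four carbons. The group therefore sits on no atom that gains or loses a bond but on a neighbour of such an atom: the unlabelled methylene carbon stands between it and C4. Each reaction gives two products, dinitrogen and a ketene in which C3 carries one hydrogen and the chain that ends in the changed group.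

All barriers here are electronic energies in the gas phase; both levels are asked on one set of geometries, optimised at B3LYP-D3(BJ)/def2-SVP; at 1.0 kcal/mol or less a gap counts as too close to call; the zero of both barriers is the reactant at its lowest located minimum.

For the 4-nitrophenyl member the barrier at B3LYP-D3(BJ)/def2-SVP is 44.2 kcal/mol, for the cyclobutyl member it is 43.6 kcal/mol; with 0.6 kcal/mol between the two, the barriers are too close to call.

At B3LYP-D3(BJ)/def2-TZVP the barrier is 38.8 kcal/mol for the 4-nitrophenyl member and 37.7 kcal/mol for the cyclobutyl member; between the two lies a gap of 1.1 kcal/mol, the cyclobutyl member being the lower.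

With the change of level the 4-nitrophenyl member's barrier moves by -5.4 kcal/mol and the cyclobutyl member's by -5.9 kcal/mol; the cyclobutyl member's barrier less the 4-nitrophenyl member's makes a gap of -0.6 kcal/mol before the change and of -1.1 kcal/mol after, a move of 0.5 kcal/mol.

With 135 pairs of 108 reactions of this class counted, the same change of level moves a barrier by 5.9 kcal/mol in the median and a pair's gap by 0.6 kcal/mol, sizes without sign; eight of ten gaps move by 1.1 kcal/mol or less; of the 64 pairs whose gap is called at B3LYP-D3(BJ)/def2-SVP, the order is kept at B3LYP-D3(BJ)/def2-TZVP by 52, turned round by none and too close to call for 12; this pair is one of those counted.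

Where a further pair of the class comes in, the gap at B3LYP-D3(BJ)/def2-TZVP is estimated as the gap at B3LYP-D3(BJ)/def2-SVP, plus or minus 1.1 kcal/mol in eight cases of ten; a barrier by itself moves by 5.9 kcal/mol in the median, at least twice as far as a gap (0.6 kcal/mol); what is counted is how the change of level carries through a pair, not the error of either level.

With 0.5 kcal/mol, the move of this pair's gap lies within the 1.1 kcal/mol that eight of ten keep; and an order that cannot be called at B3LYP-D3(BJ)/def2-SVP is called at B3LYP-D3(BJ)/def2-TZVP: the lower barrier is the cyclobutyl member's.

How often such an estimate holds was counted on some computed cases of the class; for further cases it may hold less often.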